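In `C[B:9](C)[CH2:6][C:5](c1ccoc1)=[O:8]>>C[B:9](C)[O:8][C:5](c1ccoc1)=[CH2:6]`, the bond to make is B9-O8 and the bond to break is B9-C6. The step drawn here, read from left to right, is a 1,3-shift of boron from carbon to oxygen in an alpha-boryl ketone. The starting material is a ketone. C5 carries the carbonyl oxygen O8 through a double bond, and its other two neighbours are C6 and a furan ring, a five-membered ring of four carbons and one oxygen with two double bonds as drawn. That ring is joined to C5 through a ring carbon that has no bond to the ring oxygen. The ring oxygen is a separate atom from O8 and carries no label, and the furan ring is drawn the same way on both sides of the arrow. C6 is a methylene carbon with two hydrogens, bonded to C5 and to B9. B9 also carries two methyl groups, which gives it three carbon neighbours and three bonds as drawn. O8 has C5 as its one neighbour. Neither structure carries a formal charge. The two bonds of the chain between B9 and O8 change as well: C6-C5 rises to a double bond, and C5-O8 drops to a single bond. The product is a boron enolate. O8 now links C5 to B9, and C6 is a methylene end doubly bonded to C5. B9 bears O8 in place of C6 and keeps its two methyl groups, and C5 keeps the furan ring. Counted from the reactant at its lowest located minimum: electronic energies, gas phase, geometries from B3LYP-D3(BJ)/def2-SVP throughout. From B3LYP-D3(BJ)/def2-SVP to ωB97M-V/def2-TZVP this step's barrier goes from 9.4 kcal/mol to 8.5 kcal/mol: by -0.9 kcal/mol. For that change the class's median is -1.8 kcal/mol over 59 steps computed alike; eight of ten lie between -2.7 kcal/mol and -0.8 kcal/mol; this step lies inside that span. Add the class's median to a barrier at B3LYP-D3(BJ)/def2-SVP: in eight of ten or more of these steps the sum lay within 1.0 kcal/mol of the barrier at ωB97M-V/def2-TZVP; on a next step of the class allow for as much. On this step itself 9.4 kcal/mol with the median added gives 7.6 kcal/mol, 0.9 kcal/mol from the 8.5 kcal/mol at ωB97M-V/def2-TZVP: within that allowance; without the median added the miss is 0.9 kcal/mol; this step is itself among the 59 steps counted.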